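Five atoms make up the ring in which the bonds change, and the labels of the drawn reaction name them: `[CH2:1]=[N+:9]=[N-:5].Fc1c(F)c(F)c([C:7]#[CH:4])c(F)c1F>>Fc1c(F)c(F)c([C:7]2=[CH:4][N:5]=[N:9][CH2:1]2)c(F)c1F`. C1, N9 and N5 are the chain of the diazo compound, with C1 as its methylene end and N5 as its terminal nitrogen. C4 and C7 are the two carbons of the alkyne. C4 carries a hydrogen, and C7 carries the aryl ring with its five fluorine atoms.

The step drawn here, read from left to right, is a 1,3-dipolar cycloaddition of a diazo compound to an alkyne.

What changes in the ring? Two bonds form: C1-C7 and N5-C4. The chain and the alkyne thus close on each other at both ends of the chain, and the product holds a five-membered ring. C1-N9 drops to a single bond. C7-C4, drawn triple on the left, is drawn double on the right. C1 now stands in the ring as a methylene group between N9 and C7.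

The way to this ring passes over a saddle point. How high is it? From which starting point is that height counted? And what becomes of the number when the method changes and the structures stay?

Begin with the height itself. By convention here, barriers are counted from the separated molecules; unless something else is named they are given in electronic energy, in the gas phase, at ωB97M-V/def2-TZVP//B3LYP-D3(BJ)/def2-SVP. On that count the calculation arrives at a barrier of 15.6 kcal/mol in electronic energy above the separated molecules at ωB97M-V/def2-TZVP//B3LYP-D3(BJ)/def2-SVP in the gas phase.

The two molecules need not be taken as apart, though. For the same saddle point the calculation also has a barrier of 18.7 kcal/mol in electronic energy above the complex of the two partners at ωB97M-V/def2-TZVP//B3LYP-D3(BJ)/def2-SVP in the gas phase.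

How far apart do the two zeros lie at the level of the geometries? Counted from the complex of the two partners the barrier in electronic energy at B3LYP-D3(BJ)/def2-SVP in the gas phase is 4.8 kcal/mol higher than counted from the separated molecules. The depth of the complex is no sharp number here: in a double-zeta basis close partners borrow each other's basis functions, and that lowers both the complex and the transition state by a few kcal/mol against the separated molecules.

Now the method. What does the barrier become when the same structures go to other functionals and basis sets? Keeping the structures of the saddle point and of the minima on both sides as B3LYP-D3(BJ)/def2-SVP gave them, the barrier in electronic energy above the separated molecules in the gas phase is 12.4 kcal/mol at B3LYP-D3(BJ)/def2-SVP, 10.9 kcal/mol at B3LYP-D3(BJ)/6-31G(d), 13.6 kcal/mol at M06-2X/6-31G(d), 17.0 kcal/mol at M06-2X/def2-TZVP and 15.6 kcal/mol at ωB97M-V/def2-TZVP.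

How far does each of these move against the geometry's own level? Going from B3LYP-D3(BJ)/def2-SVP to B3LYP-D3(BJ)/6-31G(d)//B3LYP-D3(BJ)/def2-SVP, in electronic energy in the gas phase, lowers the barrier, counted from the separated molecules, by 1.5 kcal/mol. Going from B3LYP-D3(BJ)/def2-SVP to M06-2X/6-31G(d)//B3LYP-D3(BJ)/def2-SVP, in electronic energy in the gas phase, raises the barrier, counted from the separated molecules, by 1.2 kcal/mol. Going from B3LYP-D3(BJ)/def2-SVP to M06-2X/def2-TZVP//B3LYP-D3(BJ)/def2-SVP, in electronic energy in the gas phase, raises the barrier, counted from the separated molecules, by 4.6 kcal/mol.

Where does the step lead, once the ring has closed?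

The step has a -54.7 kcal/mol reaction energy in electronic energy between the minima at the two ends of the path at ωB97M-V/def2-TZVP//B3LYP-D3(BJ)/def2-SVP in the gas phase.

The same path has a -52.1 kcal/mol reaction energy in electronic energy between the minima at the two ends of the path at B3LYP-D3(BJ)/def2-SVP in the gas phase.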